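Two groups stand next to the reacting bonds in `O=[S:5]1(=O)[CH2:9][CH:1]=[C:4](c2ncco2)[C@@H:3]1c1ccccc1>>O=[S:5]=O.c1ccc(/[CH:3]=[C:4](/c2ncco2)[CH:1]=[CH2:9])cc1`: a phenyl group on C3 and an oxazole ring on C4, the latter bonded through the ring carbon that lies between its nitrogen and its oxygen. The reactant is a five-membered cyclic sulfone with one carbon-carbon double bond in the ring. Its sulfur, S5, carries two oxo oxygens and is bonded to the methylene carbon C9 and to C3. C3 bears one hydrogen besides the phenyl group and is drawn as a defined stereocentre. C9 bears two hydrogens and is joined to C1, which bears one hydrogen and is double-bonded to C4; C4 is joined to C3. In the reaction, C9-S5 breaks and C3-S5 breaks, and S5 leaves with its two oxygens as sulfur dioxide. C9-C1 rises to a double bond, C4-C3 rises to a double bond, and C1-C4 drops to a single bond. The organic product is an open-chain diene in which C9 is a terminal methylene end and C3 bears the phenyl group and one hydrogen, with the phenyl group and the oxazole ring drawn on opposite sides of the new double bond at C3. For this reaction's class there is a card (a summary in numbers, counted over reactions of one class), made from 36 reactions that we computed ourselves; as drawn, each is a cheletropic loss of sulfur dioxide from a 3-sulfolene to a diene; all of them start from a 2-methyl-3-sulfolene with a group at position 3, or a 2-phenyl-3-sulfolene with a group at position 3 or 4; the card takes, of each reaction, the path that forms the new stereogenic double bond in the (E) form. At ωB97M-V/def2-TZVP//B3LYP-D3(BJ)/def2-SVP in the gas phase, all energies are electronic; a barrier counts from the minimum at the reactant end of the path. The card's median barrier is 36.9 kcal/mol, and eight of ten of its barriers lie between 29.6 kcal/mol and 38.4 kcal/mol. For a member left out, the estimate by the others' median lies 2.7 kcal/mol from its calculated barrier on the mean; it comes within two kcal/mol for 53% of the members. The other members' median gives this reaction 36.9 kcal/mol. Calculated, this reaction's barrier is 34.0 kcal/mol. Held against the range that eight in ten of the card's barriers fill, this barrier lies inside it. At 2.9 kcal/mol too high, the estimate's miss is about as large as the card's mean error of 2.7 kcal/mol. The card tells the two breaking bonds by their length: in each of its reactions the shorter one and the longer one; at the saddle point, the card has the shorter breaking bond (C3-S5 here) between 2.13 Å and 2.29 Å in eight of ten reactions and estimates 2.22 Å; calculated: 2.29 Å; the card has the longer breaking bond (C9-S5 here) between 2.41 Å and 2.49 Å in eight of ten reactions and estimates 2.46 Å; calculated: 2.39 Å.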